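What sits at the reacting atoms of this step, `Clc1ccc([C:10]([CH:9]=[C:5]=[O:2])=[O:4])cc1.C[C:7](C(F)(F)F)=[O:1]>>C[C@@:7]1(C(F)(F)F)[O:4][C:10](c2ccc(Cl)cc2)=[CH:9][C:5](=[O:2])[O:1]1`? On C10 you find a para-chlorophenyl ring, on C9 a single hydrogen, and on C7 a methyl group and a trifluoromethyl group.

The step drawn here, read from left to right, is a [4+2] cycloaddition of an alpha-oxoketene with a carbonyl compound to a 1,3-dioxin-4-one.

Take the left side molecule by molecule. One reactant carries a ketene unit, C9, C5 and O2 in a row joined by double bonds, and C9 is attached to the ketone carbon C10, whose oxygen is O4. The other reactant is a ketone, with C7-O1 as its carbonyl bond. And the right side? You have one molecule there, built on a six-membered ring that holds two oxygens.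

Which bonds are new? Two of them form: O4-C7 joins the ketone oxygen of one reactant to the carbonyl carbon of the other, and C5-O1 joins the central ketene carbon to the remaining oxygen. Which bonds are gone? No pair of atoms bonded on the left stands apart on the right; what changes is the order of bonds. O4-C10 drops to a single bond, C7-O1 drops to a single bond, and C9-C5 drops to a single bond. C10-C9 rises to a double bond. What has C7 become? A stereocentre, drawn in one configuration. And C5? The carbonyl carbon of a cyclic ester, with O1 on it.

The two reaction energies told here are taken between the separate, relaxed molecules of the two sides, as the product side's energy less the reactant side's; the geometries, the harmonic frequencies and the energies all come from one level, B3LYP-D3(BJ)/def2-SVP in the gas phase; in this class two molecules become one; free energies are for ideal gases at 298.15 K, each species at 1 atm. This step's reaction energy is -33.3 kcal/mol in electronic energy and -13.4 kcal/mol in free energy: a correction of +19.9 kcal/mol. By itself the entropy term is +16.8 kcal/mol: of two molecules' translation and rotation only one molecule's is left in the product; the rest of the correction, +3.1 kcal/mol, is zero-point energy and thermal enthalpy. Class aside, over 22,021 computed steps in which two molecules become one, none larger than 28 non-hydrogen atoms, the corrections have their median at +18.1 kcal/mol; +16.1 kcal/mol to +19.7 kcal/mol holds four in five; without a class to go by, the estimate is the electronic reaction energy plus 18.1 kcal/mol, give or take 2.0 kcal/mol. The margin is too narrow for some kinds of joining, though, whose correction is only about 15 kcal/mol. Among 473 counted steps of this class the median correction is +19.7 kcal/mol; +18.8 kcal/mol to +20.5 kcal/mol holds four in five; this step lies inside that range. The class's rule gives a further step's reaction energy in free energy as its electronic reaction energy plus 19.7 kcal/mol, give or take 0.9 kcal/mol, that range's farthest reach from its median; both margins are on the correction between the two kinds of energy, neither on the level's own error. Here the rule by the count of molecules yields -15.2 kcal/mol and the calculation -13.4 kcal/mol: a gap of 1.8 kcal/mol, inside that rule's margin of 2.0 kcal/mol. Worked with the class's median, -33.3 kcal/mol plus 19.7 kcal/mol comes to -13.6 kcal/mol, 0.2 kcal/mol from the computed -13.4 kcal/mol, inside the class's margin of 0.9 kcal/mol; of the two the class's rule lands nearer.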